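Look at the groups around the reacting atoms in `C[SiH:7](C)[CH2:3][C:8](C(F)F)=[O:6]>>C[SiH:7](C)[O:6][C:8](C(F)F)=[CH2:3]`. You have a silicon atom, Si7, that carries two methyl groups and one hydrogen, and its fourth bond runs to the methylene carbon C3. On its other side C3 is joined to the carbonyl carbon C8, and C8 bears a difluoromethyl group besides its double bond to O6. The step drawn here, read from left to right, is a 1,3-shift of a silyl group from carbon to oxygen.

Which atoms are involved? Four of them: Si7, C3, C8 and O6. The reactant is a ketone with silicon on the carbon next to the carbonyl group, and you can trace the chain through it: Si7 is bonded to C3, C3 to C8, and C8 to O6. Silicon and O6 are linked through C3 and C8 alone. What has to change? One bond forms, Si7-O6, and one breaks, Si7-C3. Two further bonds change as well: C3-C8 rises to a double bond and C8-O6 drops to a single bond. And what stays in place? The two methyl groups and the hydrogen on Si7, the two hydrogens on C3 and the difluoromethyl group on C8 all keep their bonds. What is new in the product? It is a silyl enol ether: O6 now bears silicon, and C3 has become a methylene end, double-bonded to C8.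

Barriers from the reactant at its lowest located minimum, in electronic energy, in the gas phase, on geometries optimised at B3LYP-D3(BJ)/def2-SVP. This step's barrier is 37.8 kcal/mol at B3LYP-D3(BJ)/def2-SVP and 35.1 kcal/mol at B3LYP-D3(BJ)/def2-TZVP: it moves by -2.7 kcal/mol. Over 118 steps of the class, computed alike, that change has a median of -1.6 kcal/mol; its middle eight tenths run from -2.1 kcal/mol to -1.2 kcal/mol: this step lies under the lower end of that span. A next step of this class computed alike: its barrier at B3LYP-D3(BJ)/def2-SVP plus the class's median, give or take 0.5 kcal/mol, is what to expect at B3LYP-D3(BJ)/def2-TZVP: it held in eight of ten or more of these steps. For this step the sum is 36.2 kcal/mol and the barrier at B3LYP-D3(BJ)/def2-TZVP 35.1 kcal/mol: 1.1 kcal/mol apart, outside the allowance; taken as it is, the barrier at B3LYP-D3(BJ)/def2-SVP misses that at B3LYP-D3(BJ)/def2-TZVP by 2.7 kcal/mol; this step is one of the 118 steps counted.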